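In the starting ether `c1cc([C@@H:3]([O:2][CH:9]=[CH2:6])[CH:5]=[CH2:8])ccn1`, C3 carries three groups: a pyridyl ring, the oxygen O2 of a vinyl ether, and the vinyl group made of C5 and C8. O2 is joined on its other side to C9, and C9 is doubly bonded to the methylene end C6. The chain from C6 through C9, O2, C3 and C5 to C8 therefore holds six atoms with a methylene group at each end. In the rearrangement C6-C8 forms and O2-C3 breaks. C9-O2 rises to a double bond, giving an aldehyde, and C3-C5 rises to a double bond next to the pyridyl ring. C6-C9 drops to a single bond, and C5-C8 drops to a single bond. These changes are common to four paths, and in each the reacting atoms form a ring of six atoms at the transition state. The paths go by the shape of that ring, chair or boat, and by the alkene they deliver: `O=CCC/C=C/c1ccncc1` is the E-alkene and `O=CCC/C=C\c1ccncc1` the Z-alkene.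

From the structures alone, a forecaster reasoned that the chair would let the two three-atom fragments stagger, whereas the boat would eclipse them at a price. It reasoned that nothing in the molecule should offset that price. Within each shape, the forecaster expected a pseudo-equatorial pyridyl group, leading to the E-alkene, to be the natural placement. A pseudo-axial pyridyl group, leading to the Z-alkene, should meet hydrogens across the ring and raise the barrier. The forecaster judged that this axial penalty would be smaller than the gap between chair and boat. Conjugation of the pyridyl ring with the developing alkene was thought to help all four transition states about equally.

A convention for the energies comes before them: unless something else is named, an energy here is an electronic energy at ωB97M-V/def2-TZVP on geometries from B3LYP-D3(BJ)/def2-SVP in the gas phase, and a barrier is counted from the reactant at its lowest located minimum. On the ranking, the blind forecast that the barriers would rise in the order the chair E-alkene path, the chair Z-alkene path, the boat E-alkene path and the boat Z-alkene path holds: in rising order of the barrier in electronic energy above the reactant at its lowest located minimum at ωB97M-V/def2-TZVP//B3LYP-D3(BJ)/def2-SVP in the gas phase: the chair E-alkene path, 30.8 kcal/mol; the chair Z-alkene path, 32.1 kcal/mol; the boat E-alkene path, 35.8 kcal/mol; the boat Z-alkene path, 36.9 kcal/mol. Between the two chair paths, the barrier in electronic energy above the reactant at its lowest located minimum at ωB97M-V/def2-TZVP//B3LYP-D3(BJ)/def2-SVP in the gas phase of the chair E-alkene path lies 1.3 kcal/mol below that of the chair Z-alkene path, and the chair E-alkene path is favoured over the chair Z-alkene path, of the paths computed. The series as a whole spans a range of 6.1 kcal/mol between the lowest and the highest value of the barrier in electronic energy above the reactant at its lowest located minimum at ωB97M-V/def2-TZVP//B3LYP-D3(BJ)/def2-SVP in the gas phase in the series.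

What sets the four saddle points apart is asked of the two bonds in turn. For the bond that breaks, the optimised structures stand in rising order of the length of O2-C3 at the transition state: the chair E-alkene path, 1.94 Å, and the chair Z-alkene path, 1.94 Å, about the same; the boat Z-alkene path, 2.00 Å, and the boat E-alkene path, 2.01 Å, about the same. For the bond that forms, they stand in rising order of the length of C6-C8 at the transition state: the chair Z-alkene path, 2.43 Å; the boat Z-alkene path, 2.48 Å, and the chair E-alkene path, 2.48 Å, about the same; the boat E-alkene path, 2.60 Å. How far each bond has come is counted in bond order, and by bond order is meant the Wiberg bond order in the IAO basis, at B3LYP-D3(BJ)/def2-SVP. In the chair shape with the E-alkene, O2-C3 has made 55% of its change in bond order at the transition state of the chair E-alkene path, while C6-C8 has made 25% of its change in bond order. In the boat shape with the Z-alkene, O2-C3 has made 60% of its change in bond order at the transition state of the boat Z-alkene path, while C6-C8 has made 26% of its change in bond order. As to position on the path, the transition state is central in all four paths.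

Does the length of the breaking bond at the transition state go along with the barrier? Among the four paths, in every pair that differs in both, the lower barrier in electronic energy above the reactant at its lowest located minimum at ωB97M-V/def2-TZVP//B3LYP-D3(BJ)/def2-SVP in the gas phase goes with the shorter O2-C3 distance at the transition state; in two further pairs the barrier differs though that distance does not.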